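`Cc1cccc([C:1]#[N+:9][S-:3])c1.[CH2:6]=[CH2:4]>>Cc1cccc([C:1]2=[N:9][S:3][CH2:4][CH2:6]2)c1`

`COC(=O)c1cccc([C:1]#[N+:9][S-:3])c1.[CH2:6]=[CH2:4]>>COC(=O)c1cccc([C:1]2=[N:9][S:3][CH2:4][CH2:6]2)c1`

The two reactions shown share their class: either one, taken from left to right as drawn, is a 1,3-dipolar cycloaddition of a nitrile sulfide to an alkene.

The methyl member and the methoxycarbonyl member share the same five reacting atoms and the same alkene. On the left-hand side of each reaction stand two molecules. One is ethene, with the double bond C6-C4 between its two methylene carbons. The other is an aryl nitrile sulfide: a benzene ring carries C1, C1 is triple-bonded to N9, and N9 is single-bonded to S3. N9 bears a positive formal charge and S3 a negative one. The right-hand side of each reaction is one molecule with no formal charges, and it contains a five-membered ring with one nitrogen and one sulfur in it. Two bonds are new on the right-hand side: C1-C6 forms, and S3-C4 forms. The ring runs from C1 through N9, S3, C4 and C6 back to C1. C6-C4 drops to a single bond. The triple bond C1-N9 is lost, and a double bond between C1 and N9 stands in its place. The one group that is changed is the substituent on the benzene ring: a methyl group in the methyl member, a methoxycarbonyl group in the methoxycarbonyl member. On each side of each reaction, it sits meta to the ring carbon that bears C1. It stands neither on an atom whose bonds change nor next to one, but further off, two ring bonds from the carbon that bears C1.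

Either member's reaction energy is a difference between the separate, relaxed molecules of the two sides: right-hand side less left-hand side; lower means more negative or less positive, and a lower member is named only where the two differ by more than 1.0 kcal/mol; what is compared throughout is the reaction energy at B3LYP-D3(BJ)/def2-SVP in the gas phase; the structures of reactants and products were optimised once, at B3LYP-D3(BJ)/def2-SVP, and their harmonic frequencies come from that level too; free energy is meant at 298.15 K, with each molecule as an ideal gas at 1 atm; a product that is one molecule has less free motion than the two reactants had, and only the free energy counts that loss of entropy. In electronic energy the methyl member shows a reaction energy of -45.3 kcal/mol, the methoxycarbonyl member one of -46.9 kcal/mol: the methoxycarbonyl member is lower in reaction energy by 1.6 kcal/mol. In free energy, -28.8 kcal/mol is computed as the reaction energy of the methyl member, -30.6 kcal/mol as that of the methoxycarbonyl member, so that the methoxycarbonyl member lies 1.8 kcal/mol lower. Run the methoxycarbonyl member's reaction forwards and the methyl member's backwards, on paper: the energy of that exchange is the methoxycarbonyl member's reaction energy less the methyl member's. The step from electronic energy to free energy changes the reaction energy of the methyl member by +16.5 kcal/mol and that of the methoxycarbonyl member by +16.3 kcal/mol; the difference was -1.6 kcal/mol and becomes -1.8 kcal/mol: a change of 0.2 kcal/mol. In this class, where 1,131 pairs of 621 reactions are counted, the median shift of a reaction energy is 17.4 kcal/mol in size, the median change of a difference 0.7 kcal/mol; eight in ten differences change by 1.4 kcal/mol or less; a lower member is named in electronic energy in 879 pairs; in free energy that member stays lower in 802, gives way in none, and the call is too close in 77; this pair is part of that count. Given a further pair from this class, the difference in electronic energy is kept as the estimate in free energy, with 1.4 kcal/mol either way covering eight cases out of ten; of the 879 ranked pairs the ranking survives in 802; single reaction energies are shifted at least twice as much, 17.4 kcal/mol against 0.7 kcal/mol in the median; the counts compare one setting with the other and give no verdict on the harmonic treatment. Held against that rule, this pair's difference changes by 0.2 kcal/mol, within the rule's 1.4 kcal/mol; in electronic energy as in free energy, the lower reaction energy belongs to the methoxycarbonyl member.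

How often such an estimate holds was counted on some computed cases of the class; for further cases it may hold less often.

B3LYP-D3(BJ)/def2-SVP puts the electronic reaction energies too high: on the same geometries ωB97M-V/def2-TZVP gives -52.6 kcal/mol for the methyl member and -54.3 kcal/mol for the methoxycarbonyl member.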